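What does "the barrier" of this step mean, when one saddle point seems to come with several numbers?

Look at the step as drawn, `CS[C:2](=[S:3])[O:4][C@@:6]1(c2ccc(C#N)cc2)CC[CH2:8]1>>CS[C:2]([SH:3])=[O:4].N#Cc1ccc([C:6]2=[CH:8]CC2)cc1`, and begin with the groups. C6 bears O4 and an aryl ring with a cyano group, and it is also a member of a four-membered carbon ring. Its neighbour in that ring is C8, which carries H8. O4 is bonded to C2, and C2 holds the thione sulfur S3 and a second sulfur with a methyl group.

The step drawn here, read from left to right, is a Chugaev elimination.

H8-S3 forms, and H8-C8 and C6-O4 break. C8-C6 rises to a double bond, O4-C2 rises to a double bond, and C2-S3 drops to a single bond. At the transition state the reacting atoms form a ring of six atoms: S3, C2, O4, C6, C8 and H8.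

From these structures one would expect the cost to lie in partly breaking a strong carbon-oxygen bond and a carbon-hydrogen bond at once. The forecaster reasoned that the tertiary benzylic carbon and the aryl conjugation should soften that cost. It expected the syn arrangement in a four-membered ring to charge some of this back. For the reaction energy, the forecaster thought the change from thione to carbonyl would be a clear gain. It expected the penalty of the new ring alkene to roughly cancel that gain and the aryl conjugation. The forecaster concluded that the two sides would nearly balance, slightly uphill.

Now to the numbers, where energies are given in electronic energy at ωB97M-V/def2-TZVP//B3LYP-D3(BJ)/def2-SVP in the gas phase and a barrier is counted from the reactant at its lowest located minimum, unless something else is named. On that footing the calculation gives a 34.6 kcal/mol barrier in electronic energy above the reactant at its lowest located minimum at ωB97M-V/def2-TZVP//B3LYP-D3(BJ)/def2-SVP in the gas phase.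

The blind forecast of 33.0 kcal/mol for the barrier in electronic energy above the reactant at its lowest located minimum at ωB97M-V/def2-TZVP//B3LYP-D3(BJ)/def2-SVP in the gas phase lies 1.6 kcal/mol under the calculated value and counts as a hit.

Next we change the kind of energy. With zero-point energy the step has a 31.6 kcal/mol barrier in electronic energy with zero-point energy above the reactant at its lowest located minimum at ωB97M-V/def2-TZVP//B3LYP-D3(BJ)/def2-SVP in the gas phase. Enthalpy brings a 31.8 kcal/mol barrier in enthalpy above the reactant at its lowest located minimum at ωB97M-V/def2-TZVP//B3LYP-D3(BJ)/def2-SVP in the gas phase. The harmonic free energy gives a 31.3 kcal/mol barrier in free energy (harmonic, 1 atm) above the reactant at its lowest located minimum at ωB97M-V/def2-TZVP//B3LYP-D3(BJ)/def2-SVP in the gas phase. The treatment of low modes leaves a 31.4 kcal/mol barrier in free energy (low modes after Grimme, 1 atm) above the reactant at its lowest located minimum at ωB97M-V/def2-TZVP//B3LYP-D3(BJ)/def2-SVP in the gas phase.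

The standard state of a free energy for dissolved species is the reference concentration at which each species is counted. On the molar state the harmonic treatment has a 31.3 kcal/mol barrier in free energy (harmonic, 1 M) above the reactant at its lowest located minimum at ωB97M-V/def2-TZVP//B3LYP-D3(BJ)/def2-SVP in the gas phase. The low-mode treatment on that state has a 31.4 kcal/mol barrier in free energy (low modes after Grimme, 1 M) above the reactant at its lowest located minimum at ωB97M-V/def2-TZVP//B3LYP-D3(BJ)/def2-SVP in the gas phase.

Now hold the structures still and change the level of theory. Here one set of structures, the saddle point and the minima on both sides as optimised at B3LYP-D3(BJ)/def2-SVP, gives a barrier in electronic energy above the reactant at its lowest located minimum in the gas phase of 25.1 kcal/mol at B3LYP-D3(BJ)/def2-SVP, 36.5 kcal/mol at M06-2X/6-31G(d), 29.1 kcal/mol at PBE0-D3(BJ)/def2-SVP, 31.7 kcal/mol at ωB97X-D/def2-TZVP and 34.6 kcal/mol at ωB97M-V/def2-TZVP.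

Each of these can also be read as a shift. With B3LYP-D3(BJ)/def2-SVP as the reference, PBE0-D3(BJ)/def2-SVP//B3LYP-D3(BJ)/def2-SVP gives a barrier, counted from the reactant at its lowest located minimum, that is 4.0 kcal/mol higher, in electronic energy in the gas phase. In the same way, with B3LYP-D3(BJ)/def2-SVP as the reference, ωB97X-D/def2-TZVP//B3LYP-D3(BJ)/def2-SVP gives a barrier, counted from the reactant at its lowest located minimum, that is 6.6 kcal/mol higher, in electronic energy in the gas phase. Likewise, with B3LYP-D3(BJ)/def2-SVP as the reference, M06-2X/6-31G(d)//B3LYP-D3(BJ)/def2-SVP gives a barrier, counted from the reactant at its lowest located minimum, that is 11.4 kcal/mol higher, in electronic energy in the gas phase.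

That leaves where the step leads. The path ends with a reaction energy of 1.7 kcal/mol in electronic energy between the minima at the two ends of the path at B3LYP-D3(BJ)/def2-SVP in the gas phase. The step has a reaction energy of 4.5 kcal/mol in electronic energy between the minima at the two ends of the path at ωB97M-V/def2-TZVP//B3LYP-D3(BJ)/def2-SVP in the gas phase. The two sides show a reaction energy of 11.7 kcal/mol in electronic energy between the separate, relaxed molecules of the two sides at ωB97M-V/def2-TZVP//B3LYP-D3(BJ)/def2-SVP in the gas phase.

The blind forecast of 2.0 kcal/mol for the reaction energy in electronic energy between the separate, relaxed molecules of the two sides at ωB97M-V/def2-TZVP//B3LYP-D3(BJ)/def2-SVP in the gas phase lies 9.7 kcal/mol under the calculated value.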